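`C[Si](C)(C)[C:9]1=[CH:3][CH2:1][CH:2]=[CH:4][CH2:7]1>>C[Si](C)(C)[c:9]1[cH:3][cH:1][cH:2][cH:4][cH:7]1.[H][H]`

`F[C:9]1=[CH:3][CH2:1][CH:2]=[CH:4][CH2:7]1>>F[c:9]1[cH:3][cH:1][cH:2][cH:4][cH:7]1.[H][H]`

The two reactions shown share their class: either one, taken from left to right as drawn, is a loss of dihydrogen from a cyclohexa-1,4-diene to an arene.

Same in both reactions: a six-membered carbon ring that runs C1, C3, C9, C7, C4, C2. On the left-hand side stands one molecule, a diene with double bonds C3-C9 and C4-C2. C1 and C7 are its two saturated ring carbons, across the ring from each other; C1 carries H1 and C7 carries H7. On the right-hand side stand two molecules: the arene and dihydrogen.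

The right-hand side has one new bond, H1-H7. Gone are H1-C1 and C7-H7. Inside the ring, C1-C3, C1-C2, C9-C7 and C7-C4 gain double-bond character, while C3-C9 and C4-C2 give up their drawn double bonds and become arene ring bonds.

The one thing changed is the group on C9: a trimethylsilyl group in the trimethylsilyl member, a fluorine atom in the fluoro member. On the left-hand side that group sits on a doubly bonded ring carbon next to C7, which loses H7, and C3 stands between C9 and C1, which loses H1. On the right-hand side the group is on C9 of the arene, with the same two ring neighbours, C7 and C3.

One definition serves both members: right-hand side less left-hand side, taken between the separate, relaxed molecules of the two sides; the four reaction energies are electronic energies, computed for the gas phase; reactants and products keep the structures optimised at B3LYP-D3(BJ)/def2-SVP, at whichever level their energy is computed; two reaction energies within 1.0 kcal/mol of each other are too close to call; otherwise the more negative one is named as the lower.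

The reaction energies at M06-2X/def2-TZVP are -0.3 kcal/mol (the trimethylsilyl member) and 1.1 kcal/mol (the fluoro member); the two differ by 1.4 kcal/mol, with the trimethylsilyl member the lower.

For the reaction energy at ωB97M-V/def2-TZVP the calculation returns 1.1 kcal/mol for the trimethylsilyl member and 2.4 kcal/mol for the fluoro member: a difference of 1.3 kcal/mol, and the trimethylsilyl member lies lower.

The fluoro member's reaction energy less the trimethylsilyl member's equals the energy of an exchange on paper, in which the fluoro member's reaction runs forwards and the trimethylsilyl member's backwards.

Between M06-2X/def2-TZVP and ωB97M-V/def2-TZVP the shifts in reaction energy are +1.4 kcal/mol for the trimethylsilyl member, +1.3 kcal/mol for the fluoro member; the difference between the two changes by 0.1 kcal/mol, from +1.4 kcal/mol to +1.3 kcal/mol.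

From 71 reactions of this class 107 pairs were formed and counted: this change of level shifts a reaction energy by 1.5 kcal/mol and the difference within a pair by 0.1 kcal/mol, median sizes; in eight pairs out of ten the difference changes by at most 0.2 kcal/mol; ranking is possible at M06-2X/def2-TZVP for 45 pairs: at ωB97M-V/def2-TZVP the ranking comes out the same in 43, opposite in none, too close to call in 2; the pairs counted for the class include this pair.

If a further pair from the class is to be judged, take the difference as it stands at M06-2X/def2-TZVP and use that value at ωB97M-V/def2-TZVP: eight pairs out of ten stay within 0.2 kcal/mol; the lower member stays the lower in 43 of 45 pairs that can be ranked; one reaction energy alone shifts by 1.5 kcal/mol in the median, at least double the 0.1 kcal/mol of a difference; the accuracy of either level is not what these counts test.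

This pair's own difference changes by 0.1 kcal/mol between the two settings, within the rule's 0.2 kcal/mol; and the trimethylsilyl member keeps the lower reaction energy from M06-2X/def2-TZVP to ωB97M-V/def2-TZVP.

How often such an estimate holds was counted on some computed cases of the class; for further cases it may hold less often.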